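`FC(F)(F)[C:6]#[CH:8].Cl[B:4](Cl)[Cl:2]>>FC(F)(F)/[C:6](=[CH:8]/[B:4](Cl)Cl)[Cl:2]`

`CC(C)[C:6]#[CH:8].Cl[B:4](Cl)[Cl:2]>>CC(C)/[C:6](=[CH:8]/[B:4](Cl)Cl)[Cl:2]`

The two reactions drawn here belong to one class: read from left to right, each is a haloboration of an alkyne, boron and the halogen adding to one side over four centres.

Both reactions share the same boron partner, in which B4 carries three chlorine atoms, Cl2 among them, and nothing else. Both alkynes also share a terminal unit: C8 bears a hydrogen and is joined to C6 by a triple bond. In each reaction, C8-B4 forms at the terminal carbon, C6-Cl2 forms at the internal carbon, and B4-Cl2 breaks. Cl2 is bonded to boron on the left of the arrow and to C6 on the right. C8-C6 is drawn as a triple bond in the alkyne and as a double bond in the product.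

The one group that is changed stands on C6. In the trifluoromethyl member it is a carbon bearing three fluorine atoms; in the isopropyl member it is a carbon bearing two methyl groups and a hydrogen. In both members this group sits directly on an atom that gains a bond, and no bond within the group forms or breaks.

Each product is an alkene. C6 bears Cl2 and the changed group, while C8 bears its hydrogen and B4, which keeps two chlorine atoms. Cl2 and B4 stand on the same side of C8-C6.

The two barriers have one kind of zero: the separated molecules; every barrier below is computed at B3LYP-D3(BJ)/def2-SVP in the gas phase; one set of geometries, from B3LYP-D3(BJ)/def2-SVP, serves both kinds of energy, and the harmonic frequencies come from there too; two barriers that lie 1.0 kcal/mol or less apart count as too close to call; 298.15 K and 1 atm, ideal gas, are the conditions of the free energies; two freely moving molecules have become one body at the saddle point, which trades translation and rotation for vibration, and the free energy counts this trade where the electronic energy does not.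

The trifluoromethyl member's barrier stands at 19.8 kcal/mol and the isopropyl member's at 6.9 kcal/mol in electronic energy; the isopropyl member's is the lower by 12.9 kcal/mol.

In free energy the calculation gives 30.9 kcal/mol for the trifluoromethyl member and 19.1 kcal/mol for the isopropyl member; the gap is 11.8 kcal/mol, and the lower barrier is the isopropyl member's.

The trifluoromethyl member's barrier moves by +11.1 kcal/mol from electronic energy to free energy, the isopropyl member's by +12.2 kcal/mol; taken as the isopropyl member's barrier less the trifluoromethyl member's, the gap is -12.9 kcal/mol in electronic energy and -11.8 kcal/mol in free energy, a move of 1.1 kcal/mol.

With 35 pairs of 39 reactions of this class counted, a barrier's move has a median size of 12.2 kcal/mol, a gap's move one of 0.5 kcal/mol, and eight of ten gaps move by no more than 1.0 kcal/mol; of the 30 pairs whose gap is called in electronic energy, the order is kept in free energy by 29, turned round by none and too close to call for 1; the count holds this pair too.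

When a further pair of the class is taken up, the gap in electronic energy stands for the gap in free energy, give or take 1.0 kcal/mol in eight cases of ten; a barrier by itself moves by 12.2 kcal/mol in the median, at least twice as far as a gap (0.5 kcal/mol); the 1.0 kcal/mol comes from the spread of the gaps' moves and holds nothing of the error of the harmonic treatment.

This pair's own move of the gap, 1.1 kcal/mol, lies beyond the 1.0 kcal/mol of eight in ten; the pair's order holds: the isopropyl member has the lower barrier in electronic energy and in free energy.

How often such an estimate holds was counted on some computed cases of the class; for further cases it may hold less often.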